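Take the reaction as drawn, and look at which groups sit at its reacting atoms: `COC(=O)C[c:3]1[n:9][n:1](C)[c:6](=O)[o:7]1>>COC(=O)C[C:3]#[N+:9][N-:1]C.O=[C:6]=[O:7]`. The step drawn here, read from left to right, is a loss of carbon dioxide from a 1,3,4-oxadiazol-2(3H)-one to a nitrile imine. What does the left side hold? You see one ring of five atoms: C3, N9, N1, C6 and O7. C3 carries a methylene group, and that methylene group carries a methyl ester. N1 carries a methyl group. C6 carries a carbonyl oxygen outside the ring and is bonded to N1 and O7 within it. C3 is joined to O7 by a single bond and to N9 by a double bond. And the right side? You now have two molecules. One is the open-chain nitrile imine `C[N-:1][N+:9]#[C:3]CC(=O)OC`, with the chain ending at N1 and its methyl group. N9 has a formal positive charge and N1 a formal negative charge. The other is carbon dioxide, `O=[C:6]=[O:7]`, made up of C6, O7 and the carbonyl oxygen. Which bonds are gone? C3-O7 breaks and N1-C6 breaks, and the ring opens at those two places. Which bonds are new? No pair of atoms is joined on the right that was unjoined on the left. C3-N9, drawn double in the ring, is drawn triple in the nitrile imine, and C6-O7 rises to a double bond.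

By reaction energy is meant the difference between the separate, relaxed molecules of the two sides; the energies are electronic, in the gas phase; the geometries come from B3LYP-D3(BJ)/def2-SVP and stay the same at both levels. At B3LYP-D3(BJ)/def2-SVP this step's reaction energy is 48.6 kcal/mol; at ωB97M-V/def2-TZVP it is 52.2 kcal/mol; that is a shift of +3.6 kcal/mol. In this class, with 111 steps counted, shifts run from +3.3 kcal/mol to +4.9 kcal/mol in eight cases of ten, with a median of +4.0 kcal/mol; this step, one of those counted, lies inside that span. On a further step of the class, add 4.0 kcal/mol to its reaction energy at B3LYP-D3(BJ)/def2-SVP to estimate the one at ωB97M-V/def2-TZVP, allowing 0.9 kcal/mol, that span's farthest reach from its median; it is the shift's spread that the margin measures: how near either level comes to the true value is another matter. Applied to this step, the rule turns 48.6 kcal/mol into 52.6 kcal/mol (plus 4.0 kcal/mol); the calculation at ωB97M-V/def2-TZVP has 52.2 kcal/mol, 0.4 kcal/mol away, inside the margin.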